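A: The problem as set: for the step `[H]/[N:7]=[C:8](\C)[NH:3][CH2:9][CH3:2]>>[CH2:2]=[CH2:9].[H]/[N:3]=[C:8](/C)[NH2:7]`, how high is the barrier above the reactant, and what is the reaction energy? The convention for the answer comes next. The RGD1 data set gives the saddle point and the energies: electronic energies at B3LYP-D3/TZVP in the gas phase, each side as the set optimised it, each molecule on its own. Ours, on the set's geometries, are the bond orders (Wiberg, IAO basis) and the IAO charges, at B3LYP-D3(BJ)/def2-SVP. The set assigned the saddle point to this reaction with a trained classifier, and it reports no path followed from it at a DFT level.

B: Read the structures for me, with no numbers.

A: In the reactant H2 sits on C2, the methyl end of the ethyl group, and C9 is bonded to N3. In the products the former H2 is bonded to N7, and C2 and C9 make up ethene. N7-H2 forms, C2-H2 breaks and C9-N3 breaks. C9-C2 rises to a double bond, N3-C8 rises to a double bond, and C8-N7 drops to a single bond. At the saddle point the reacting atoms form a ring of six.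

B: What would one expect for the height?

A: The forecaster reasoned from the thermal elimination of ethyl esters. It reasoned that an amidine nitrogen should be a poorer leaving group than a carboxylate oxygen. It thought that the basic N7 should help the hydrogen transfer in return. It reasoned that C9 has no substituent that could steady a positive charge. The barrier was expected to lie slightly above the ester value.

B: And the geometry?

A: The forecaster expected C9-N3 to be strongly stretched. It reasoned that a strong base at N7 should leave H2 a little closer to C2 than to N7.

B: Now the calculation.

A: The climb comes out as a 55.3 kcal/mol barrier above the reactant. On the height: the blind forecast of 51.0 kcal/mol for the barrier came out 4.3 kcal/mol too low.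

B: And the other side?

A: The products stand at a reaction energy of 18.6 kcal/mol. The way back has a reverse barrier of 36.6 kcal/mol above the separate products.

B: How do the three forming and breaking bonds look at the saddle point?

A: The optimised structure has lengths of 1.32 Å for N7-H2 and 1.38 Å for C2-H2 and 2.06 Å for C9-N3 at the transition state. The guess that H2 would lie a little closer to C2 than to N7 did not hold. The forecast of 1.32 Å for C2-H2 came out 0.06 Å too short, which counts as a hit. For the bond to the leaving nitrogen, the forecast of 2.05 Å for C9-N3 came out 0.01 Å too short, which counts as a hit.

B: How far has each come?

A: By bond order, C2-H2 has made 53% of its change in bond order, and N7-H2 has made 48% of its change in bond order. C9-N3 has made 54% of its change in bond order. This is a central transition state.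

Answer: a barrier of 55.3 kcal/mol above the reactant at B3LYP-D3/TZVP; a reaction energy of 18.6 kcal/mol at B3LYP-D3/TZVP.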